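`C1CC[CH:1]=[C:8]([CH:6]=[CH2:7])C1.c1ccc([CH:4]=[S:9])cc1`

Ring where the bonds change: six atoms, in the order C1, C8, C6, C7, C4, S9, in this reaction as drawn: `C1CC[CH:1]=[C:8]([CH:6]=[CH2:7])C1.c1ccc([CH:4]=[S:9])cc1>>c1ccc([C@@H:4]2[CH2:7][CH:6]=[C:8]3CCCC[C@@H:1]3[S:9]2)cc1`.

As drawn, from left to right, this step is a hetero-Diels-Alder reaction of a diene with a thiocarbonyl compound.

The diene is `[CH2:7]=[CH:6][C:8]1=[CH:1]CCCC1`, a cyclohexene ring with a vinyl group on the alkene carbon C8. Its two double bonds, C8-C1 in the ring and C7-C6 in the vinyl group, are joined through the single bond C6-C8. C7 is the methylene end of the vinyl group, and C1 is the ring's other alkene carbon, with one hydrogen on it. The partner is `[S:9]=[CH:4]c1ccccc1`, thiobenzaldehyde, with a C4-S9 double bond; C4 carries the phenyl group and one hydrogen, and S9 carries nothing further. The product side is one molecule, `[CH:6]1=[C:8]2CCCC[C@@H:1]2[S:9][C@H:4](c2ccccc2)[CH2:7]1`, with a sulfur-containing ring fused to the carbocycle through C8-C1.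

New on the product side are C7-C4, from the methylene end to the thiocarbonyl carbon, and C1-S9, from the ring carbon to sulfur. C8-C1, C7-C6 and C4-S9 each drop to a single bond, and C6-C8 rises to a double bond. C4 and C1 are drawn as stereocentres in the product. With the phenyl group on C4 as reference group, the transition state is endo.

The class is one in which two molecules become one; everything here is at B3LYP-D3(BJ)/def2-SVP in the gas phase, the geometries and harmonic frequencies too; the two reaction energies told here are taken between the separate, relaxed molecules of the two sides, as the product side's energy less the reactant side's; free energies are for ideal gases at 298.15 K, each species at 1 atm; the entropy term of a correction is minus that temperature times the change of entropy, so a loss of entropy gives it a plus sign.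

For this step the calculation gives a reaction energy of -36.4 kcal/mol in electronic energy and of -17.6 kcal/mol in free energy: its correction is +18.8 kcal/mol.

One molecule is left where two moved and turned freely, their lost motion now vibration: the entropy term alone comes to +15.5 kcal/mol; zero-point energy and thermal enthalpy account for the other +3.3 kcal/mol of the correction.

Over all 30,148 computed steps in which two molecules become one, whatever their class, none larger than 28 non-hydrogen atoms, the corrections centre on a median of +18.1 kcal/mol, with four in five between +16.0 kcal/mol and +19.8 kcal/mol; for a step whose class is not counted, that gives the rule by the count of molecules: electronic reaction energy plus 18.1 kcal/mol, margin 2.1 kcal/mol. That count is mostly of cycloadditions, though, and a whole class of any kind can lie outside its margin, often at about 15 kcal/mol.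

For the 160 steps counted in this class alone the correction has a median of +17.9 kcal/mol and spans +16.9 kcal/mol to +18.9 kcal/mol in four cases of five; this step's own correction lies inside that range.

The class's own rule puts the reaction energy in free energy of a further step of the class at its electronic reaction energy plus 17.9 kcal/mol, margin 1.0 kcal/mol (how far that range reaches from its median: at least four in five of the counted steps stay within that margin); what the margin covers is the correction's spread, not the error of a reaction energy.

Worked on this step, the rule by the count of molecules gives -18.3 kcal/mol; the calculation has -17.6 kcal/mol; the two lie 0.7 kcal/mol apart, inside the count's margin of 2.1 kcal/mol.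

By the class's rule the estimate is -36.4 kcal/mol plus 17.9 kcal/mol, or -18.5 kcal/mol: a gap of 0.9 kcal/mol to the computed -17.6 kcal/mol, inside that rule's margin of 1.0 kcal/mol; the nearer estimate is the one by the count of molecules.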